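`c1coc(C/[C:3](=[O+:6]/[O-:1])[CH2:5]c2ccco2)c1>>c1coc(C/[C:3]([O:6][OH:1])=[CH:5]/c2ccco2)c1`

`CCC/[C:3]([CH2:5]CC)=[O+:6]/[O-:1]>>CCC/[C:3](=[CH:5]/CC)[O:6][OH:1]`

As drawn, from left to right, either reaction is a 1,4-shift of a hydrogen from the syn alkyl group of a carbonyl oxide to its end oxygen.

The change between the two structures is the group on C5 and the matching group on the other arm of C3: the 2-furyl member has a furan ring in each place, joined through the ring carbon next to the ring oxygen, and the ethyl member has an ethyl group. A furan ring has five ring atoms, four carbons and one oxygen. Each reactant is a carbonyl oxide: C3 is double-bonded to O6, which bears the positive charge, and O6 is joined to O1, which bears the negative charge. C3 carries two arms, alike within each molecule. In the 2-furyl member each arm is a methylene carbon with a furan ring on it; in the ethyl member each arm is a propyl chain. C5 is the carbon of one arm attached to C3, and it holds H5. The same bonds change in both reactions: H5-C5 breaks and H5-O1 forms, C5-C3 rises to a double bond, and C3-O6 drops to a single bond. The changed group on the reacting arm thus sits directly on an atom that loses a bond. Both products are neutral alkenes with the double bond between C3 and C5. The group stays on C5, and C3 carries O6, which is joined to O1, now bearing the former H5.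

Both kinds of energy are asked on one set of geometries, optimised at B3LYP-D3(BJ)/def2-SVP, with the harmonic frequencies from there; a gap is called only where it is larger than 1.0 kcal/mol; both members' barriers are counted from the reactant at its lowest located minimum; all barriers here come from one level, B3LYP-D3(BJ)/def2-SVP, in the gas phase; to get the zero-point-corrected energy, the harmonic vibrations' zero-point energy is added to the electronic energy. In electronic energy the calculation gives 20.0 kcal/mol for the 2-furyl member and 18.4 kcal/mol for the ethyl member, a gap of 1.6 kcal/mol with the ethyl member as the lower. In the zero-point-corrected energy, the 2-furyl member has a barrier of 17.4 kcal/mol and the ethyl member one of 15.7 kcal/mol: the ethyl member has the lower one, by 1.7 kcal/mol. The change from electronic energy to the zero-point-corrected energy moves the 2-furyl member's barrier by -2.6 kcal/mol and the ethyl member's by -2.7 kcal/mol: the gap (the ethyl member's barrier less the 2-furyl member's) goes from -1.6 kcal/mol to -1.7 kcal/mol and so moves by 0.1 kcal/mol. Across 82 counted pairs of 38 reactions in this class, the sizes of the moves have these medians: 2.7 kcal/mol for a barrier, 0.2 kcal/mol for a gap; for eight of ten gaps the move is 0.4 kcal/mol or less; 54 of the pairs have a gap that is called in electronic energy: in the zero-point-corrected energy the order is kept in 52 of these, turned round in none and too close to call in 2; this pair is one of those counted. For a further pair of this class, what the gap is in electronic energy serves as the estimate in the zero-point-corrected energy, and 0.4 kcal/mol is what eight of ten keep within; against a gap's 0.2 kcal/mol, a barrier's own median move is 2.7 kcal/mol: twice as much or more; these numbers leave aside how near the harmonic treatment comes to the truth. For this pair the gap's move is 0.1 kcal/mol: within the 0.4 kcal/mol of eight in ten; the pair's order holds: the ethyl member has the lower barrier in electronic energy and in the zero-point-corrected energy.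

How often such an estimate holds was counted on some computed cases of the class; for further cases it may hold less often.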